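Begin with me at the reactant end of the path, where each bond stands as drawn on the left of this reaction: `F[Si:3](F)(F)[CH2:6]/[CH:9]=[CH:7]/c1ccccc1>>F[Si:3](F)(F)[C@H:7](c1ccccc1)[CH:9]=[CH2:6]`. The step drawn here, read from left to right, is a 1,3-silyl shift of an allylsilane.

Read the left-hand side atom by atom. You have a silicon atom, Si3, with three fluorine atoms on it, and Si3 is bonded to the methylene carbon C6. C6 is joined by a single bond to C9, and C9 by a double bond to C7, which carries the phenyl ring. Now read the right-hand side the same way. Si3 keeps its three fluorine atoms, but the carbon it is bonded to is now C7, the carbon with the phenyl ring. C9 still stands in the middle of the chain of three carbons, and C6 has become a methylene end, drawn with a double bond to C9. C7 now carries four different substituents: Si3, the phenyl ring, C9 and a hydrogen. So the silicon has gone from one end of the chain to the other.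

Take the changes one by one. Si3-C7 forms. Si3-C6 breaks. C6-C9 rises to a double bond, and C9-C7 drops to a single bond.

That is what the structures alone can tell you. To go on, you need the calculation and two conventions. Unless something else is named, an energy here is an electronic energy at B3LYP-D3(BJ)/def2-SVP in the gas phase, and a barrier is counted from the minimum at the reactant end of the path. Also, the bond orders are of Wiberg's kind, in the IAO basis and the charges are IAO charges. The path has a single stage.

Now walk along that path with me. Keep your eye on Si3 and on its links to C6 and C7. How long are Si3-C7 and Si3-C6 partway across, and what is the energy there? 50% into the stretch of the path in which the bonds change, the electronic energy at B3LYP-D3(BJ)/def2-SVP in the gas phase stands at 46.8 kcal/mol above the minimum at the reactant end of the path; Si3-C7 is 2.22 Å long (bond order 0.29), Si3-C6 is 2.17 Å long (0.35).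

Now to the top of the path. Where does the transition state lie? The transition state comes at 53% of the stretch of the path in which the bonds change. And how far have the changing bonds moved there, by bond order? The two forming and breaking bonds have made 52% of their change in bond order at the transition state, on average: by that measure (under 40% early, over 60% late) it is central; where it lies on the way, in per cent of the stretch, is another measure. How high is it, then? The calculation gives a 47.0 kcal/mol barrier in electronic energy above the minimum at the reactant end of the path at B3LYP-D3(BJ)/def2-SVP in the gas phase. Beside it stands a 47.2 kcal/mol barrier in electronic energy above the minimum at the reactant end of the path at ωB97M-V/def2-TZVP//B3LYP-D3(BJ)/def2-SVP in the gas phase.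

Stay with Si3 and its two bonds. What has become of Si3-C6 and Si3-C7 at the far side of the stretch? 98% into the stretch of the path in which the bonds change, the electronic energy at B3LYP-D3(BJ)/def2-SVP in the gas phase stands at 26.1 kcal/mol above the minimum at the reactant end of the path; Si3-C7 is 1.89 Å long (bond order 0.75), Si3-C6 is 2.73 Å long (0.07). At 98% of that stretch the path is not yet at its end: the energy there lies 20.6 kcal/mol above the minimum at the product end of the path. The calculation arrives at a reaction energy of 5.5 kcal/mol in electronic energy between the minima at the two ends of the path at B3LYP-D3(BJ)/def2-SVP in the gas phase.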